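`Clc1ccc(/[CH:8]=[S+:1]/[O-:5])cc1.FC(F)(F)[C:2]#[CH:3]`

Start with what stays fixed. Both reactions use the same molecule, `Clc1ccc(/[CH:8]=[S+:1]/[O-:5])cc1`. C8 is double-bonded to S1, S1 carries the positive formal charge and O5 the negative one. Both reactions also use a terminal triple bond, C2-C3, with a hydrogen on C3. The group on C2 is the one thing that differs. I call the two reactions the trifluoromethyl member and the 2-furyl member.

I write them out. The trifluoromethyl member is `Clc1ccc(/[CH:8]=[S+:1]/[O-:5])cc1.FC(F)(F)[C:2]#[CH:3]>>FC(F)(F)[C:2]1=[CH:3][O:5][S:1][C@@H:8]1c1ccc(Cl)cc1`. The 2-furyl member is `Clc1ccc(/[CH:8]=[S+:1]/[O-:5])cc1.c1coc([C:2]#[CH:3])c1>>Clc1ccc([C@@H:8]2[S:1][O:5][CH:3]=[C:2]2c2ccco2)cc1`.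

Now I read the bonds. Two bonds form in each reaction, C8-C2 and O5-C3. C8-S1 drops to a single bond. C2-C3 goes from triple to double as drawn. The new ring has five atoms: C8, S1, O5, C3 and C2.

Where is the change? The group sits directly on C2, an atom that takes on a new bond. C3 is its neighbour and keeps its hydrogen. That gives me my questions. How high is each barrier? What happens at C8-C2, the bond that ends on the changed carbon? What happens at O5-C3, on the neighbouring carbon? What charge sits on C2?

I need the energy convention now. Energies are given in electronic energy at ωB97M-V/def2-TZVP//B3LYP-D3(BJ)/def2-SVP in the gas phase, unless something else is named, and a barrier is counted from the separated molecules. In the calculation, from the trifluoromethyl member to the 2-furyl member the barrier in electronic energy above the separated molecules at ωB97M-V/def2-TZVP//B3LYP-D3(BJ)/def2-SVP in the gas phase goes up by 4.2 kcal/mol, from 14.4 kcal/mol to 18.6 kcal/mol.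

Next, the two transition states. In each, the reacting atoms form a ring of five atoms. I fix the terms for charges and bonds: the charges are IAO charges and the bond orders are of Wiberg's kind, in the IAO basis, at B3LYP-D3(BJ)/def2-SVP. Where on the path do these saddle points stand? Here the transition state is early in both members.

The group sits on C2. I take C8-C2 now. C8-C2 at the transition state of the trifluoromethyl member, 2.35 Å, is shorter than that bond at the transition state of the 2-furyl member, 2.41 Å.

Then O5-C3, the bond that closes at the neighbouring carbon. O5-C3 at the transition state of the trifluoromethyl member, 2.02 Å, is longer than that bond at the transition state of the 2-furyl member, 1.95 Å.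

How evenly do the two bonds change in the trifluoromethyl member? The optimised structure answers plainly: O5-C3 and C8-C2 are about equally far along at the transition state of the trifluoromethyl member.

Now the charge on C2, the atom that carries the group. The charge on C2 at the transition state of the trifluoromethyl member, -0.17 e, is more negative than that at the transition state of the 2-furyl member, -0.10 e. At its neighbour C3, the computed structures carry -0.06 e on C3 at the transition state of the trifluoromethyl member and -0.08 e on C3 at the transition state of the 2-furyl member. I check the atoms of the other partner as well. The two members are about the same in the charge on C8 and the charge on O5, all at the transition state.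

Where does each step end? The products are `FC(F)(F)C1=COS[C@@H]1c1ccc(Cl)cc1` and `Clc1ccc([C@@H]2SOC=C2c2ccco2)cc1`. The reaction energy in electronic energy between the separate, relaxed molecules of the two sides at ωB97M-V/def2-TZVP//B3LYP-D3(BJ)/def2-SVP in the gas phase for the trifluoromethyl member, -59.5 kcal/mol, is lower than that for the 2-furyl member, -55.0 kcal/mol.

A second pair of barriers comes from the calculation: the barrier in electronic energy above the separated molecules at B3LYP-D3(BJ)/def2-SVP in the gas phase for the trifluoromethyl member, 4.4 kcal/mol, is lower than that for the 2-furyl member, 7.8 kcal/mol.

Does the C8-C2 distance at the transition state go along with the barrier here?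

In this pair the lower barrier in electronic energy above the separated molecules at ωB97M-V/def2-TZVP//B3LYP-D3(BJ)/def2-SVP in the gas phase goes with the shorter C8-C2 distance at the transition state.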